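Which bonds have to be made and which have to be broken here? Look at `c1cncc([C@@H:4]([C:2]#[CH:3])[O:7][CH:9]=[CH2:1])c1>>c1cncc([CH:4]=[C:2]=[CH:3][CH2:1][CH:9]=[O:7])c1` and you find one of each: C1-C3 has to be made, and O7-C4 has to be broken. As drawn, from left to right, this step is a propargyl Claisen-type [3,3]-sigmatropic rearrangement to an allene.

What do you have in the reactant? Start at C4, a stereocentre. It carries one hydrogen, a pyridine ring joined through the ring carbon meta to the ring nitrogen, the alkyne carbon C2, and the ether oxygen O7. What ends the alkyne? C3, a terminal carbon with one hydrogen, joined to C2 by the triple bond. And on the other side of the oxygen? A vinyl group: O7 is joined to C9, which carries one hydrogen and is double-bonded to C1, a methylene end with two hydrogens.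

Now trace the chain through the molecule: C1, C9, O7, C4, C2, C3. Its two ends, C1 and C3, are the atoms that have to meet, and at the saddle point these reacting atoms form a ring of six atoms. None of the changing bonds lies in the pyridine ring.

What happens to the other bonds along the chain? C9-O7 rises to a double bond, C1-C9 drops to a single bond, and C4-C2 rises to a double bond. C2-C3, a triple bond in the reactant, is a double bond in the product.

What do you get? In `[O:7]=[CH:9][CH2:1][CH:3]=[C:2]=[CH:4]c1cccnc1`, O7 is the aldehyde oxygen on C9, C1 is a methylene between C3 and C9, and C4, C2 and C3 make up the allene, with the pyridine ring and one hydrogen on C4.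

Electronic energies in the gas phase, barriers from the reactant at its lowest located minimum; both levels on geometries from B3LYP-D3(BJ)/def2-SVP. At B3LYP/def2-SVP this step's barrier is 25.8 kcal/mol, at B3LYP-D3(BJ)/def2-SVP 24.0 kcal/mol: a move by -1.8 kcal/mol. For that change the class's median is -2.3 kcal/mol over 112 steps computed alike; eight of ten lie between -3.9 kcal/mol and -1.1 kcal/mol; this step lies inside that span. A next step of this class computed alike: its barrier at B3LYP/def2-SVP plus the class's median, give or take 1.6 kcal/mol, is what to expect at B3LYP-D3(BJ)/def2-SVP: it held in eight of ten or more of these steps. This step's own sum, 23.5 kcal/mol, misses its barrier at B3LYP-D3(BJ)/def2-SVP by 0.5 kcal/mol: within the allowance; without the median added the miss is 1.8 kcal/mol; this step is itself among the 112 steps counted.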